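How high is the barrier when this iron complex hands a hydrogen to a ketone? Here is the step, an iron pincer hydride meeting a pyrrolyl ketone: `CC[C:8](c1ccn(-c2ccc(S(N)(=O)=O)cc2)c1C)=[O:3].[FeH2:1]<-1<-2(<-[P](CC[NH:6]1CC[P:5]2(C)C)(C)C)<-[C-]#[O+]>>CC[C@@H:8](c1ccn(-c2ccc(S(N)(=O)=O)cc2)c1C)[O-:3].[FeH+:1]<-1<-2(<-[P:5](C)(CC[NH:6]1CC[P]2(C)C)C)<-[C-]#[O+]`

The step is a hydride transfer from iron to a carbonyl carbon, which gives an ion pair. An arrow in the drawing is a bond whose two electrons come from the ligand. OrbMol v2 (a neural network potential) gave energies and coordinates. The ligands of Fe1 at the start include carbon monoxide and an amine pincer with two dimethylphosphino arms. H1a and H1b both sit on Fe1, and H6 sits on N6. The carbonyl carbon C8 carries an ethyl group and a pyrrole ring, whose nitrogen bears a benzene ring with a sulfonamide group. At the start the two molecules form one complex. This is one step of the cycle, from a complex taken as already formed. As drawn, C8-H1a forms while Fe1-H1a breaks. The complex was taken as a singlet throughout.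

The forecaster had the drawing, the kind of step, the method and a note on the starting form, but no number. The forecaster reasoned that H1a and H1b stood opposite each other on Fe1, each across from a very strong donor, which weakened Fe1-H1a and left H1a strongly hydridic, while the electron-rich phosphino arms added to the push and the carbon monoxide drained only a little density. From this the forecaster expected an easy delivery from outside the metal, with no need for the ketone to attach to iron first. H6 on N6 seemed placed to hydrogen-bond to O3, and that contact was thought to strengthen as oxygen gained charge, helping both the saddle point and the ion pair. The ketone looked like the weak partner: C8 was tied to an electron-rich pyrrole ring that behaved somewhat like an amide, the methyl group beside the ring twisted and crowded it, and the sulfonamide-bearing aryl withdrew only partly, so the forecaster settled on a middling barrier rather than a tiny one. Charge separation in the gas phase was judged costly, but tight pairing through H6 and support for the iron cation from H1b suggested an uphill step of fair size, not a severe one. For an uphill step the forecaster also expected a somewhat late saddle point, with H1a stretched well past a normal iron hydride length and still clearly farther from C8 than in a finished bond.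

OrbMol v2 imitates ωB97M-V/def2-TZVPD; a small network taught at this level on similar steps corrected its electronic energies. Zero-point energy is left out of the electronic energies, while a hydrogen moves in this step. Values are gas-phase electronic energy, measured from the starting minimum. This step has an 8.5 kcal/mol barrier. A single conformer and arrangement of the partners was followed, and a lower one is not ruled out. On the barrier the forecaster named 12.0 kcal/mol, which is 3.5 kcal/mol too high. The end lies 5.3 kcal/mol above the start. That leaves 3.2 kcal/mol for the reverse step. The guess of 7.0 kcal/mol for the end minus the start came out 1.7 kcal/mol too high.

At the saddle point C8-H1a reads 1.60 Å, while Fe1-H1a measures 1.67 Å at the transition state. The guess for C8-H1a at the transition state, 1.52 Å, ended up 0.08 Å too short. On Fe1-H1a at the saddle the forecaster named 1.74 Å, which is 0.07 Å too long. O3···H6 is 1.67 Å at the saddle, and N6-H6 is 1.04 Å in the transition structure. At the saddle point O3-C8 reads 1.26 Å. Fe1-H1b is 1.53 Å at the saddle point, and Fe1-N6 is 2.06 Å at the saddle point. At the transition state Fe1-P5 stands at 2.19 Å.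

At the end H6 is still on N6 and holds O3, and the two ions lie together as a pair. Though it is not drawn, at the end H1a is still held by Fe1 as well. No bond lengths are given for the start and the end, as too few were checked.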